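In `C/[CH:3]=[CH:9]/[CH:8]=[CH2:5].COC(=O)OC[CH:6]=[O:2]>>COC(=O)OC[C@@H:6]1[C@H:3](C)[CH:9]=[CH:8][CH2:5][O:2]1`, a methyl group sits on C3 at one end of the diene, C5 at the other end is a bare methylene, and the aldehyde carbon C6 bears a methylene group linked through oxygen to a methyl carbonate. The step drawn here, read from left to right, is a hetero-Diels-Alder reaction of a diene with a heterodienophile. Two new bonds form, C3-C6 and C5-O2. C9-C8 rises to a double bond, C3-C9 drops to a single bond, C8-C5 drops to a single bond and C6-O2 drops to a single bond. At the transition state the reacting atoms form a ring of six atoms, on an endo path. The product holds a six-membered ring with O2 as its one ring oxygen, and the methyl group stays on C3, next to C6 with its carbonate side chain.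

From the structures one would expect the aldehyde to be an ordinary, unactivated carbonyl partner. The forecaster reasoned that the strong carbonyl pi bond and a weak orbital match with the diene would make the uncatalysed addition sluggish. The methyl group on C3 should raise the nucleophilicity of the diene a little, yet it should also hinder bond formation at that carbon. The forecaster reasoned that trading pi bonds for sigma bonds would release energy, but that the strong carbonyl pi bond and the lost diene conjugation would trim the gain.

The setting, unless another is named: electronic energy, ωB97M-V/def2-TZVP//B3LYP-D3(BJ)/def2-SVP, the gas phase, with a barrier measured from the separated molecules. The calculation gives a barrier of 23.5 kcal/mol in electronic energy above the separated molecules at ωB97M-V/def2-TZVP//B3LYP-D3(BJ)/def2-SVP in the gas phase. The blind forecast of 27.0 kcal/mol for the barrier in electronic energy above the separated molecules at ωB97M-V/def2-TZVP//B3LYP-D3(BJ)/def2-SVP in the gas phase proved 3.5 kcal/mol too high.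

That same saddle point carries other numbers, according to the kind of energy quoted. Zero-point energy comes first, with a barrier of 26.1 kcal/mol in electronic energy with zero-point energy above the separated molecules at ωB97M-V/def2-TZVP//B3LYP-D3(BJ)/def2-SVP in the gas phase. The next quantity is the heat taken up at constant pressure on the way from the reactants to the saddle point. For this quantity the saddle point has a barrier of 25.0 kcal/mol in enthalpy above the separated molecules at ωB97M-V/def2-TZVP//B3LYP-D3(BJ)/def2-SVP in the gas phase. The harmonic treatment of the free energy yields a barrier of 39.7 kcal/mol in free energy (harmonic, 1 atm) above the separated molecules at ωB97M-V/def2-TZVP//B3LYP-D3(BJ)/def2-SVP in the gas phase. A change of standard state gives a barrier of 37.8 kcal/mol in free energy (harmonic, 1 M) above the separated molecules at ωB97M-V/def2-TZVP//B3LYP-D3(BJ)/def2-SVP in the gas phase. The treatment of low modes after Grimme gives a barrier of 40.5 kcal/mol in free energy (low modes after Grimme, 1 atm) above the separated molecules at ωB97M-V/def2-TZVP//B3LYP-D3(BJ)/def2-SVP in the gas phase. Its companion on the other standard state is a barrier of 38.6 kcal/mol in free energy (low modes after Grimme, 1 M) above the separated molecules at ωB97M-V/def2-TZVP//B3LYP-D3(BJ)/def2-SVP in the gas phase.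

The structures can also stay fixed while the method changes. Keeping the structures of the saddle point and of the minima on both sides as B3LYP-D3(BJ)/def2-SVP gave them, the barrier in electronic energy above the separated molecules in the gas phase is 17.8 kcal/mol at B3LYP-D3(BJ)/def2-SVP, 27.0 kcal/mol at B3LYP/6-31G(d), 21.4 kcal/mol at M06-2X/6-311+G(d,p), 15.9 kcal/mol at PBE0-D3(BJ)/def2-SVP and 23.5 kcal/mol at ωB97M-V/def2-TZVP. The level of the geometry itself serves as the reference for three shifts. From B3LYP-D3(BJ)/def2-SVP to B3LYP/6-31G(d)//B3LYP-D3(BJ)/def2-SVP the barrier, counted from the separated molecules, rises by 9.2 kcal/mol; both barriers are in electronic energy in the gas phase. From B3LYP-D3(BJ)/def2-SVP to M06-2X/6-311+G(d,p)//B3LYP-D3(BJ)/def2-SVP the barrier, counted from the separated molecules, rises by 3.6 kcal/mol; both barriers are in electronic energy in the gas phase. From B3LYP-D3(BJ)/def2-SVP to PBE0-D3(BJ)/def2-SVP//B3LYP-D3(BJ)/def2-SVP the barrier, counted from the separated molecules, falls by 1.9 kcal/mol; both barriers are in electronic energy in the gas phase.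

Continuum solvent enters last. At B3LYP-D3(BJ)/def2-SVP, in electronic energy, a conductor-like polarizable continuum model of toluene in place of the gas phase raises the barrier, counted from the separated molecules, by 1.4 kcal/mol, and at B3LYP-D3(BJ)/def2-SVP, in electronic energy, the SMD (solvation model based on density) continuum model of toluene in place of the gas phase raises the barrier, counted from the separated molecules, by 1.6 kcal/mol. At B3LYP-D3(BJ)/def2-SVP, in electronic energy, a conductor-like polarizable continuum model of acetonitrile in place of the gas phase raises the barrier, counted from the separated molecules, by 2.6 kcal/mol, and at B3LYP-D3(BJ)/def2-SVP, in electronic energy, the SMD (solvation model based on density) continuum model of acetonitrile in place of the gas phase raises the barrier, counted from the separated molecules, by 2.7 kcal/mol.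

The step leads on to the ring. The path has a reaction energy of -19.9 kcal/mol in electronic energy between the minima at the two ends of the path at B3LYP-D3(BJ)/def2-SVP in the gas phase. Its refined value is a reaction energy of -21.8 kcal/mol in electronic energy between the minima at the two ends of the path at ωB97M-V/def2-TZVP//B3LYP-D3(BJ)/def2-SVP in the gas phase. The free molecules show a reaction energy of -27.7 kcal/mol in electronic energy between the separate, relaxed molecules of the two sides at ωB97M-V/def2-TZVP//B3LYP-D3(BJ)/def2-SVP in the gas phase. The blind forecast of -21.0 kcal/mol for the reaction energy in electronic energy between the separate, relaxed molecules of the two sides at ωB97M-V/def2-TZVP//B3LYP-D3(BJ)/def2-SVP in the gas phase proved 6.7 kcal/mol too high.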